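Question: which bonds change in the reaction below, in what sequence, where does its transition state lie, and how high is its barrier?

At the reactant end of the path, every bond is as drawn on the left of `Br[C:7]#[N+:6][O-:9].C[C:3](C)=[CH:8]c1cccc(Cl)c1>>C[C:3]1(C)[C:7](Br)=[N:6][O:9][C@H:8]1c1cccc(Cl)c1`. The step drawn here, read from left to right, is a 1,3-dipolar cycloaddition of a nitrile oxide to an alkene.

The left side holds two species. In `Br[C:7]#[N+:6][O-:9]`, C7 carries the bromine and is triple-bonded to N6. N6 bears a formal positive charge and is bonded to O9, which bears a formal negative charge. In `C[C:3](C)=[CH:8]c1cccc(Cl)c1`, C3 carries two methyl groups and is double-bonded to C8. C8 carries one hydrogen and the benzene ring with the chlorine on it.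

Two bonds must form: C7-C3 and O9-C8. Each joins one end of the chain C7, N6, O9 to one end of the alkene. C7 goes to the carbon with the two methyl groups, and O9 goes to the carbon with the aryl ring. The product holds a ring of five atoms: C3, C7, N6, O9 and C8. In it, C3-C8 drops to a single bond and C7-N6 is drawn as a double bond. The bromine stays on C7, the methyl groups stay on C3, and the aryl ring stays on C8. The formal charges on N6 and O9 are gone from the product as drawn.

Here the level is B3LYP-D3(BJ)/def2-SVP in the gas phase, energies are told in electronic energy and a barrier is measured from the complex of the two partners, save where something else is named. By bond order is meant the Wiberg bond order in the IAO basis, by charge the IAO charge.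

Where does the transition state lie on the path? 25% of the stretch of the path in which the bonds change lies before the transition state. The atoms to look at are C7, C3, O9 and C8: at 25% of the stretch of the path in which the bonds change, the electronic energy at B3LYP-D3(BJ)/def2-SVP in the gas phase is 14.8 kcal/mol above the complex of the two partners, with C7-C3 at 2.27 Å (bond order 0.26), O9-C8 at 2.44 Å (0.18).

The climb to the transition state comes to a barrier of 14.8 kcal/mol in electronic energy above the complex of the two partners at B3LYP-D3(BJ)/def2-SVP in the gas phase. Beside it stands a barrier of 19.0 kcal/mol in electronic energy above the complex of the two partners at ωB97M-V/def2-TZVP//B3LYP-D3(BJ)/def2-SVP in the gas phase.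

How far have the two forming bonds come at the transition state? Early or late is judged here by the bond orders: on average the two forming bonds have come 23% of their way at the transition state (early under 40%, late over 60%), which makes it early; the place on the way, in per cent of the stretch, is a second measure.

Do C7-C3 and O9-C8 change together or one after the other? Along the path C7-C3 changes before O9-C8. In figures, C7-C3 is half changed at 39% of the stretch of the path in which the bonds change, and O9-C8 is half changed at 55% of that stretch.

Then look again at C7, C3, O9 and C8: at 97% of the stretch of the path in which the bonds change, the electronic energy at B3LYP-D3(BJ)/def2-SVP in the gas phase is 29.9 kcal/mol below the complex of the two partners, with C7-C3 at 1.56 Å (bond order 0.95), O9-C8 at 1.63 Å (0.82).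

From the point at 97% of that stretch the energy has 10.8 kcal/mol yet to fall to the minimum at the product end of the path. The step as a whole has a reaction energy that comes to -40.7 kcal/mol in electronic energy between the minima at the two ends of the path at B3LYP-D3(BJ)/def2-SVP in the gas phase. This step's reaction energy is better taken from ωB97M-V/def2-TZVP, which on the same geometries gives -50.9 kcal/mol.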